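`[CH2:7]=[S+:5][O-:1].FC(F)(F)[C:8]#[CH:6]>>FC(F)(F)[C:8]1=[CH:6][CH2:7][S:5][O:1]1`

`[CH2:7]=[S+:5][O-:1].N#Cc1cccc([C:8]#[CH:6])c1>>N#Cc1cccc([C:8]2=[CH:6][CH2:7][S:5][O:1]2)c1`

Read from left to right, both reactions drawn here are of one class: each is a 1,3-dipolar cycloaddition of a sulfine (a thiocarbonyl oxide) to an alkyne.

Same in both, the trifluoromethyl member and the 3-cyanophenyl member: the sulfine. It is a chain of three atoms, with the methylene carbon C7 double-bonded to S5, which carries a formal positive charge, and O1 on S5 with a formal negative charge. The alkyne core is shared too: the terminal carbon C6, with its one hydrogen, is triple-bonded to C8. In each reaction two bonds form, C7-C6 and O1-C8, and no bond breaks outright. C7-S5 drops to a single bond, and C6-C8 is drawn as a double bond in the product. The one change is the group on C8, an atom that gets a new bond. The trifluoromethyl member has a trifluoromethyl group there. The 3-cyanophenyl member has a benzene ring there, joined to C8 through one ring carbon, and its cyano group stands meta to that carbon, further off from the reacting atoms. Each product is a neutral five-membered ring of O1, S5, C7, C6 and C8, with sulfur and oxygen adjacent, a methylene at C7, and the varied group still on C8.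

Both members' barriers are counted from the separated molecules; no lower barrier is named where the two lie within 1.0 kcal/mol; the energies at both levels rest on the geometries optimised at B3LYP-D3(BJ)/def2-SVP; electronic energy and the gas phase hold for every barrier here.

At B3LYP-D3(BJ)/def2-SVP one finds a barrier of 10.3 kcal/mol for the trifluoromethyl member and of 9.7 kcal/mol for the 3-cyanophenyl member: the two lie 0.6 kcal/mol apart, too close to call.

The trifluoromethyl member's barrier stands at 17.5 kcal/mol and the 3-cyanophenyl member's at 15.1 kcal/mol at B3LYP-D3(BJ)/def2-TZVP; the 3-cyanophenyl member's is the lower by 2.4 kcal/mol.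

From B3LYP-D3(BJ)/def2-SVP to B3LYP-D3(BJ)/def2-TZVP the trifluoromethyl member's barrier moves by +7.2 kcal/mol and the 3-cyanophenyl member's by +5.4 kcal/mol; the 3-cyanophenyl member's barrier less the trifluoromethyl member's makes a gap of -0.6 kcal/mol before the change and of -2.4 kcal/mol after, a move of 1.8 kcal/mol.

Among 562 counted pairs that 457 reactions of the class form, a gap moves by 0.6 kcal/mol in the median where a barrier moves by 8.1 kcal/mol (sizes alone), and by 1.0 kcal/mol or less in eight pairs of ten; 276 of the pairs have a gap that is called at B3LYP-D3(BJ)/def2-SVP: at B3LYP-D3(BJ)/def2-TZVP the order is kept in 217 of these, turned round in none and too close to call in 59; the count holds this pair too.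

If a further pair of this class is in question, the gap at B3LYP-D3(BJ)/def2-SVP carries over to B3LYP-D3(BJ)/def2-TZVP as it is, within 1.0 kcal/mol in eight cases of ten; the barriers themselves move at least twice as far: 8.1 kcal/mol in the median against 0.6 kcal/mol; how true either level is lies outside these numbers.

Here the gap moves by 1.8 kcal/mol and so lies beyond the 1.0 kcal/mol that eight of ten keep; and an order that cannot be called at B3LYP-D3(BJ)/def2-SVP is called at B3LYP-D3(BJ)/def2-TZVP: the lower barrier is the 3-cyanophenyl member's.

How often such an estimate holds was counted on some computed cases of the class; for further cases it may hold less often.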